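`CO[C:6](=[S:8])[O:2][c:3]1ccc(-c2ccc(Br)cc2)cc1`

Look at the reactant as drawn, and start with C6. It carries a methoxy group, a double bond to S8 and a single bond to O2. O2 links C6 to C3, a carbon of a benzene ring, and opposite C3 on that ring stands a second benzene ring with a bromine atom on it. Now you have what you need to read the whole change: `CO[C:6](=[S:8])[O:2][c:3]1ccc(-c2ccc(Br)cc2)cc1>>CO[C:6]([S:8][c:3]1ccc(-c2ccc(Br)cc2)cc1)=[O:2]`. What has moved? Compare the two sides atom by atom. C3-S8 forms and C3-O2 breaks, so the aryl group has left O2 and now sits on S8. O2-C6 rises to a double bond, and C6-S8 drops to a single bond. The methoxy group stays on C6, and the bromine stays on its ring. As drawn, from left to right, this step is a 1,3 shift of an aryl group from oxygen to sulfur in O-aryl thiono compounds.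

So much comes from the drawing alone, and the energies need a calculation. The saddle point and the minima on both sides were optimised at B3LYP-D3(BJ)/def2-SVP, and every other level you will meet here is a single point on those geometries. Two questions are open. How high is the saddle point above the reactant? And how far does that number differ from level to level?

Unless the sentence names something else, read every energy as electronic energy at B3LYP-D3(BJ)/def2-SVP in the gas phase and every barrier as measured from the reactant at its lowest located minimum. For the saddle point, the calculation gives a 43.6 kcal/mol barrier in electronic energy above the reactant at its lowest located minimum at B3LYP-D3(BJ)/def2-SVP in the gas phase. The step as a whole comes with a reaction energy that comes to -13.1 kcal/mol in electronic energy between the reactant and the product, each at its lowest located minimum at B3LYP-D3(BJ)/def2-SVP in the gas phase.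

Now take B3LYP-D3(BJ)/def2-TZVP. What do you find there? The saddle point stands at a 41.4 kcal/mol barrier in electronic energy above the reactant at its lowest located minimum at B3LYP-D3(BJ)/def2-TZVP//B3LYP-D3(BJ)/def2-SVP in the gas phase. The two ends of the path are separated by a reaction energy that comes to -16.0 kcal/mol in electronic energy between the reactant and the product, each at its lowest located minimum at B3LYP-D3(BJ)/def2-TZVP//B3LYP-D3(BJ)/def2-SVP in the gas phase. Set against B3LYP-D3(BJ)/def2-SVP, B3LYP-D3(BJ)/def2-TZVP//B3LYP-D3(BJ)/def2-SVP lowers the barrier, counted from the reactant at its lowest located minimum, by 2.2 kcal/mol; both barriers are in electronic energy in the gas phase.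

The next level is M06-2X/6-31G(d). Here you read a 48.4 kcal/mol barrier in electronic energy above the reactant at its lowest located minimum at M06-2X/6-31G(d)//B3LYP-D3(BJ)/def2-SVP in the gas phase. For the ends of the path, the same level has a reaction energy that comes to -11.9 kcal/mol in electronic energy between the reactant and the product, each at its lowest located minimum at M06-2X/6-31G(d)//B3LYP-D3(BJ)/def2-SVP in the gas phase. Set against B3LYP-D3(BJ)/def2-SVP, M06-2X/6-31G(d)//B3LYP-D3(BJ)/def2-SVP raises the barrier, counted from the reactant at its lowest located minimum, by 4.8 kcal/mol; both barriers are in electronic energy in the gas phase.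

And with M06-2X/def2-TZVP? The saddle point comes out with a 47.5 kcal/mol barrier in electronic energy above the reactant at its lowest located minimum at M06-2X/def2-TZVP//B3LYP-D3(BJ)/def2-SVP in the gas phase. The step itself carries a reaction energy that comes to -13.6 kcal/mol in electronic energy between the reactant and the product, each at its lowest located minimum at M06-2X/def2-TZVP//B3LYP-D3(BJ)/def2-SVP in the gas phase. Set against B3LYP-D3(BJ)/def2-SVP, M06-2X/def2-TZVP//B3LYP-D3(BJ)/def2-SVP raises the barrier, counted from the reactant at its lowest located minimum, by 3.9 kcal/mol; both barriers are in electronic energy in the gas phase.

That leaves ωB97X-D/def2-SVP. On the same structures you get a 47.8 kcal/mol barrier in electronic energy above the reactant at its lowest located minimum at ωB97X-D/def2-SVP//B3LYP-D3(BJ)/def2-SVP in the gas phase. The ends of the path are separated by a reaction energy that comes to -12.9 kcal/mol in electronic energy between the reactant and the product, each at its lowest located minimum at ωB97X-D/def2-SVP//B3LYP-D3(BJ)/def2-SVP in the gas phase. Set against B3LYP-D3(BJ)/def2-SVP, ωB97X-D/def2-SVP//B3LYP-D3(BJ)/def2-SVP raises the barrier, counted from the reactant at its lowest located minimum, by 4.2 kcal/mol; both barriers are in electronic energy in the gas phase.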